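`[CH:1]#[N+:7][O-:3].CC[CH:5]=[S:6]>>CC[C@@H:5]1[O:3][N:7]=[CH:1][S:6]1`

`Br[C:1]#[N+:7][O-:3].CC[CH:5]=[S:6]>>CC[C@H:5]1[O:3][N:7]=[C:1](Br)[S:6]1`

Taken from left to right as drawn, the one reaction is a 1,3-dipolar cycloaddition of a nitrile oxide to a thiocarbonyl group and so is the other.

Both members take the same thiocarbonyl compound, with C5 doubly bonded to S6 and an ethyl group on C5. Beside it on the left-hand side stands a nitrile oxide, with C1 triply bonded to the positively charged N7 and N7 singly bonded to the negatively charged O3. On the right-hand side of each stands one neutral five-membered ring, in the sequence C5, O3, N7, C1, S6. Two bonds are new there, C1-S6 and O3-C5. The S6-C5 bond drops to a single bond, C1-N7 is double where it was triple, and both formal charges are gone. The one changed group is on C1: a hydrogen atom in the hydrogen member, a bromine atom in the bromo member. It stands on C1 on both sides, an atom whose bonds change, and on the right-hand side that atom lies in the ring between N7 and S6.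

The structures of reactants and products were optimised once, at B3LYP-D3(BJ)/def2-SVP, and both levels use them; lower means more negative or less positive, and a lower member is named only where the two differ by more than 1.0 kcal/mol; right-hand side less left-hand side, taken between the separate, relaxed molecules of the two sides: that is either member's reaction energy; what is compared throughout is the electronic reaction energy in the gas phase.

For the reaction energy at B3LYP/def2-SVP the calculation returns -37.3 kcal/mol for the hydrogen member and -41.1 kcal/mol for the bromo member, so that the bromo member lies 3.8 kcal/mol lower.

The reaction energies at B3LYP-D3(BJ)/def2-SVP are -43.0 kcal/mol (the hydrogen member) and -48.4 kcal/mol (the bromo member): a difference of 5.4 kcal/mol, and the bromo member lies lower.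

The difference, the bromo member's reaction energy less the hydrogen member's, is what a formal exchange would cost or give: the bromo member's reaction forwards together with the hydrogen member's backwards.

The shifts from B3LYP/def2-SVP to B3LYP-D3(BJ)/def2-SVP are -5.7 kcal/mol (the hydrogen member) and -7.3 kcal/mol (the bromo member); the difference between the two changes by 1.6 kcal/mol, from -3.8 kcal/mol to -5.4 kcal/mol.

The count for this class covers 83 pairs built from 59 reactions: signs aside, the median is 6.5 kcal/mol for a reaction energy's shift and 1.2 kcal/mol for a difference's change, and 1.5 kcal/mol bounds the change in eight pairs out of ten; 66 pairs can be ranked at B3LYP/def2-SVP, and at B3LYP-D3(BJ)/def2-SVP the ranking is unchanged in 51, reversed in none and lost, as too close, in 15; that count includes this pair.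

For one more pair from the class, take the difference at B3LYP-D3(BJ)/def2-SVP to be its value at B3LYP/def2-SVP: within 1.5 kcal/mol of that value eight times out of ten; in 51 of the 66 ranked pairs the lower member stays the same; the 1.2 kcal/mol of a difference compares with 6.5 kcal/mol for a reaction energy on its own: at least double; whether either level is right in itself, these counts do not say.

This pair: a change of 1.6 kcal/mol in the difference, outside the 1.5 kcal/mol that covers eight pairs in ten; the ranking is the same both times: the bromo member lies lower at B3LYP/def2-SVP and at B3LYP-D3(BJ)/def2-SVP.

How often such an estimate holds was counted on some computed cases of the class; for further cases it may hold less often.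

On the same geometries the more reliable ωB97M-V/def2-TZVP gives reaction energies of -49.1 kcal/mol for the hydrogen member and -55.9 kcal/mol for the bromo member.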